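What stands at the reacting atoms of `CC(C)/[CH:9]=[S+:2]/[O-:3].C[C:8](C1CC1)=[CH2:4]>>CC(C)[C@H:9]1[S:2][O:3][CH2:4][C@@:8]1(C)C1CC1`? In `CC(C)/[CH:9]=[S+:2]/[O-:3]`, C9 carries an isopropyl group and one hydrogen and is double-bonded to S2. S2 bears a formal positive charge and holds O3, which bears a formal negative charge. In `[CH2:4]=[C:8](C)C1CC1`, C8 carries a methyl group and a cyclopropyl group and is double-bonded to C4, a methylene end.

The step drawn here, read from left to right, is a 1,3-dipolar cycloaddition of a sulfine (a thiocarbonyl oxide) to an alkene.

This sulfine has two forms, and this step starts from the one with the larger group on carbon across from the oxygen; its barrier and reaction energy count from that form alone.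

Which bonds change between these atoms? Two bonds form: C9-C8 links the carbon of the sulfine to the substituted end of the alkene, and O3-C4 links the oxygen to the methylene end. C8-C4 drops to a single bond, and C9-S2 drops to a single bond.

What does the product contain? In `CC(C)[C@H:9]1[S:2][O:3][CH2:4][C@@:8]1(C)C1CC1`, the atoms C9, S2, O3, C4 and C8 make up a five-membered ring. C8 now has four carbon neighbours, C8 and C9 are both stereocentres as drawn, and the molecule carries no formal charge.

The geometries are those optimised in the gas phase, and a solvent model enters by single-point energies on them; all barriers rest on electronic energies from B3LYP-D3(BJ)/def2-SVP; every barrier is taken from the separated molecules.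

For this step the calculation gives a barrier of 11.5 kcal/mol in the gas phase and of 13.7 kcal/mol in a conductor-like polarizable continuum model of acetonitrile: a change of +2.2 kcal/mol.

Looking at all 492 counted steps of this class, the same change of medium shifts the barrier by +2.5 kcal/mol in the median, and by +1.2 kcal/mol to +3.6 kcal/mol in eight of ten; this step belongs to those counted and lies within that span.

When a further step of the class is taken up, the estimate of the barrier in the conductor-like model of acetonitrile is the value in the gas phase plus 2.5 kcal/mol; that estimate has a margin of 1.3 kcal/mol, the farthest that the span runs from its median; the margin is as wide as the shift scatters in the class and says nothing of a model's accuracy; the margin of this class is larger than half of its median shift (1.3 kcal/mol against 2.5 kcal/mol): in eight of ten counted steps the barrier shifts the same way, by +1.2 kcal/mol at one end and +3.6 kcal/mol at the other.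

With this step's own numbers the rule reads 11.5 kcal/mol plus 2.5 kcal/mol, or 14.0 kcal/mol; computed in the conductor-like model of acetonitrile, the barrier is 13.7 kcal/mol, so that 0.3 kcal/mol lies between the two, inside the margin; with nothing added the gap would be 2.2 kcal/mol. A basis as small as def2-SVP describes oxidised sulfur poorly. With the geometries unchanged, a better level, ωB97M-V/def2-TZVP, gives this step a gas-phase barrier of 23.3 kcal/mol.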